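`C[Si](C)(C)[C@@H:6]1[C:5](=O)[CH:7]=[C:9]1C1OCCO1`

C6 carries the trimethylsilyl group and one hydrogen; it is bonded to the carbonyl carbon C5 and to C9. C9 carries the dioxolanyl group and is doubly bonded to C7, which carries one hydrogen and is bonded to C5. The drawn reactant holds a four-membered ring of carbon atoms with the ketone in it. What becomes of this ring?

The step as drawn is `C[Si](C)(C)[C@@H:6]1[C:5](=O)[CH:7]=[C:9]1C1OCCO1>>C[Si](C)(C)/[CH:6]=[C:9](\C1OCCO1)[CH:7]=[C:5]=O`. The step drawn here, read from left to right, is an electrocyclic ring opening of a cyclobutenone to a vinylketene. C5-C6 breaks. C9-C6 rises to a double bond and C7-C9 drops to a single bond. C5-C7 rises to a double bond, and C5 stands as the central carbon of the ketene.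

What would one expect of the energy? The forecaster reasoned that the tension of the four-membered ring would be the main factor lowering the barrier, and the silyl group on C6 should trim it a little. Where along the path would the saddle point stand? It reasoned that the transition state should lie near the middle of the path. Would anything interrupt the path? The forecaster argued that bond breaking and the shift of the pi electrons would proceed through one twisting motion, so the path should run in a single stage with no intermediate plateau.

Now the calculation. The level is B3LYP-D3(BJ)/def2-SVP in the gas phase and the energies are given in electronic energy, unless something else is named; a barrier is counted from the minimum at the reactant end of the path. Charges are IAO charges and bond orders are Wiberg bond orders in the IAO basis. The bond to watch is C5-C6: at 2% of the stretch of the path in which the bonds change the electronic energy at B3LYP-D3(BJ)/def2-SVP in the gas phase is 11.2 kcal/mol above the minimum at the reactant end of the path, with C5-C6 at 1.64 Å (bond order 0.87).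

Where does the transition state lie? The transition state lies at 58% of the stretch of the path in which the bonds change. What does C5-C6 look like at that point? At 58% of the stretch of the path in which the bonds change the electronic energy at B3LYP-D3(BJ)/def2-SVP in the gas phase is 25.1 kcal/mol above the minimum at the reactant end of the path, with C5-C6 at 2.09 Å (bond order 0.45). How far along the path does that bond get to its midpoint? C5-C6 reaches half of its change at 55% of the stretch of the path in which the bonds change. The blind forecast that the transition state would be central holds: judged by how far the bond change has come at the transition state, 55% (under 40% early, over 60% late), the transition state is central; the per cent of the stretch says where it lies on the way, which is another measure.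

How high is the barrier? The climb comes out as a 27.8 kcal/mol barrier in electronic energy above the minimum at the reactant end of the path at ωB97M-V/def2-TZVP//B3LYP-D3(BJ)/def2-SVP in the gas phase. On the path itself the calculation shows a 25.1 kcal/mol barrier in electronic energy above the minimum at the reactant end of the path at B3LYP-D3(BJ)/def2-SVP in the gas phase. The blind forecast of 27.0 kcal/mol for the barrier in electronic energy above the minimum at the reactant end of the path at B3LYP-D3(BJ)/def2-SVP in the gas phase came out 1.9 kcal/mol too high, which counts as a hit.

How many stages does the path pass through? The blind forecast that the path would run in one stage holds: along the path the bonds change in one stage.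

Again the bond to watch is C5-C6: at 100% of the stretch of the path in which the bonds change the electronic energy at B3LYP-D3(BJ)/def2-SVP in the gas phase is 13.4 kcal/mol above the minimum at the reactant end of the path, with C5-C6 at 2.47 Å (bond order 0.11). The point at 100% of that stretch is not the path's end: its energy stands 15.7 kcal/mol above the minimum at the product end of the path. The step has a -2.3 kcal/mol reaction energy in electronic energy between the minima at the two ends of the path at B3LYP-D3(BJ)/def2-SVP in the gas phase.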